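What bonds change, and how high is the barrier, in the step `C[Si](C)(C)[C:9]1=[C:5](C(F)(F)F)[CH2:1][C:6](=[O:7])[CH2:4]1>>C[Si](C)(C)[C:9]([C:5](C(F)(F)F)=[CH2:1])=[CH2:4].[C-:6]#[O+:7]`?

C1-C6 and C4-C6 have to break, and these are the two bonds that are lost outright; no bond forms between atoms that were apart in the reactant. All the other changes are changes of order among bonds already present. Read the reactant as drawn. It holds a ring of five carbon atoms, which run C1, C5, C9, C4, C6 and back to C1. C6 is the carbonyl carbon and carries O7. C1 and C4 are the two methylene carbons on either side of it. C5 and C9 are joined by the ring's double bond; C5 bears the trifluoromethyl group and C9 bears the trimethylsilyl group.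

With C1-C6 and C4-C6 broken, C6 and O7 stand apart from the ring as a molecule of their own, carbon monoxide, `[C-:6]#[O+:7]`. C6-O7 is drawn as a double bond in the reactant and as a triple bond in that product. What remains is an open chain of four carbons, C1, C5, C9 and C4, and each of its two ends, C1 and C4, is left one bond short. The drawn product closes that gap inside the chain. C1-C5 rises to a double bond. C9-C4 rises to a double bond. C5-C9 drops to a single bond. The four carbons are now the diene `[CH2:1]=[C:5]([C:9](=[CH2:4])[Si](C)(C)C)C(F)(F)F`, with methylene ends at C1 and C4, and the trifluoromethyl and trimethylsilyl groups remain on the inner carbons C5 and C9. One molecule stands on the left of the arrow and two stand on the right. What remains to be answered is the height of the barrier.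

Energies are electronic, at B3LYP-D3(BJ)/def2-SVP; the barrier is counted from the minimum at the reactant end of the path; each number in a solvent rests on single points at the gas-phase geometries and is set against the gas phase; 0.5 kcal/mol or less counts as about the same. The calculation gives a barrier of 54.9 kcal/mol in the gas phase. Acetonitrile raises the barrier by 2.4 kcal/mol in the conductor-like model and raises it by 4.1 kcal/mol in SMD. Toluene raises the barrier by 1.4 kcal/mol in the conductor-like model and raises it by 3.2 kcal/mol in SMD. Acetonitrile leaves the barrier 1.0 kcal/mol above where toluene leaves it, both in the conductor-like model. The charges are IAO charges. The labelled atoms are the ring carbons C1, C4, C5, C6 and C9 and the carbonyl oxygen O7 as drawn, and the bonds that change at them are C1-C6 and C4-C6, which break, and C1-C5, C4-C9, C5-C9 and C6-O7, which change their order. At the transition state the labelled atoms bear 0.41 e less charge, signs aside, than at the reactant end of the path. Take 100 steps computed alike whose labelled atoms bear over 0.10 e less charge, signs aside, at the transition state: acetonitrile in the conductor-like model lowers the barrier in 31 of them, leaves it about the same in 35 and raises it in 34; this step is among the 34 with the higher barrier; in SMD acetonitrile raises this step's barrier.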